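`C/[C:5](N)=[N:3]\[CH:1]=[CH:6]\O`

A methyl group and an amino group sit on C5, a hydroxyl group sits on C6, and the atoms between them, N3 and C1, carry nothing beyond one hydrogen on C1, in the reaction `C/[C:5](N)=[N:3]\[CH:1]=[CH:6]\O>>C[C:5]1(N)[N:3]=[CH:1][CH:6]1O`. The steps of one class all share one pattern of changing bonds between the same elements; in this step a carbon-carbon bond forms, a carbon-nitrogen single bond becomes a double bond, a carbon-carbon double bond becomes a single bond and a carbon-nitrogen double bond becomes a single bond; the members are steps that start from one molecule, taken from a public data set and computed anew. The class takes in which changing bonds share an atom and leaves out all else in a structure; in size the members go up to 10 non-hydrogen atoms. The reactant is an open chain running C5, N3, C1, C6, with a double bond between C5 and N3, a single bond between N3 and C1, and a double bond between C1 and C6. The hydroxyl group on that carbon-carbon double bond marks the reactant as an enol, and C5, with its amino group, is the central carbon of an amidine unit. C6 also carries one hydrogen, and C5 carries none. The step joins the two ends of this chain: C5-C6 forms. C5-N3 drops to a single bond, C6-C1 drops to a single bond, and C1-N3 rises to a double bond. At the saddle point the reacting atoms C5, N3, C1 and C6 form a ring. The product is an isomer of the reactant, and what is new in it is a four-membered ring containing a carbon-nitrogen double bond. C5 now bears the methyl group, the amino group, N3 and C6, and C6 bears the hydroxyl group, one hydrogen, C1 and C5. Geometries from B3LYP-D3(BJ)/def2-SVP; on them electronic energies in the gas phase, barriers from the minimum at the reactant end of the path. The barrier of this step: 36.7 kcal/mol at B3LYP-D3(BJ)/def2-SVP; 34.6 kcal/mol at ωB97M-V/def2-TZVP; the move, -2.1 kcal/mol. Eight of ten of the 289 steps of its class computed alike show a move between -3.4 kcal/mol and +0.7 kcal/mol, with a median of -0.8 kcal/mol: this step lies inside that span. The allowance, 2.6 kcal/mol, is larger than the class's median move, -0.8 kcal/mol: on a next step of this class computed alike expect the barrier at ωB97M-V/def2-TZVP within 2.6 kcal/mol of the barrier at B3LYP-D3(BJ)/def2-SVP with the median added, as in eight of ten or more of these steps; on a single step the median may bring the sum nearer or take it further off. Left as it stands, this step's 36.7 kcal/mol at B3LYP-D3(BJ)/def2-SVP lies 2.1 kcal/mol from its barrier at ωB97M-V/def2-TZVP; the sum with the median, 35.9 kcal/mol, is 1.3 kcal/mol off, within the allowance. This step belongs to the 289 steps counted.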